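Which bonds between the labelled atoms have to be made, and which broken? Read them off the reaction as drawn: `CCC[C:1](/[CH:3]=[CH:8]\[CH:4]=[CH2:7])=[C:2]=O>>CCC[C:1]1=[CH:3][CH:8]=[CH:4][CH2:7][C:2]1=O`. The step drawn here, read from left to right, is a six-electron ring closure of a dienylketene to a cyclohexa-2,4-dienone.

What has to be made? One new bond, C2-C7. What has to be broken? Nothing is cut outright: every pair of atoms linked on the left stays linked on the right, and the other changes are changes of bond order.

Now take the reactant from its oxygen end. C2 is the central carbon of the ketene, double-bonded to the oxygen and to C1, and it carries no hydrogen. C1 carries no hydrogen either: it bears the propyl chain and the dienyl arm. That arm runs from C1 through C3, C8 and C4 and ends at C7, a methylene end. C3, C8 and C4 each carry one hydrogen. As drawn, C3-C8 and C4-C7 are double bonds, C8-C4 is a single bond, and C1 and C4 stand cis across C3-C8. Where are the two atoms of the new bond? They are the two ends of the open chain of six carbons: C2, C1, C3, C8, C4, C7.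

And the orders? C2-C1 drops to a single bond, C3-C8 drops to a single bond, and C4-C7 drops to a single bond. C1-C3 rises to a double bond, and C8-C4 rises to a double bond.

What is new in the product? A six-membered ring, closed by C2-C7. C2 is now a ring ketone carbon that keeps its oxygen, C7 is a ring methylene between C2 and C4, and C1 bears the propyl chain on a ring double bond.

The geometries come from B3LYP-D3(BJ)/def2-SVP; the barriers, electronic energies in the gas phase, count from the reactant at its lowest located minimum. -2.0 kcal/mol: by so much this step's barrier moves from B3LYP/def2-SVP, 11.6 kcal/mol, to B3LYP-D3(BJ)/def2-SVP, 9.6 kcal/mol. Its class, 63 steps computed alike, has a median of -1.8 kcal/mol for that change, with eight of ten from -3.5 kcal/mol to -1.3 kcal/mol: this step lies inside that span. In eight of ten or more of these steps the class's median, added to the barrier at B3LYP/def2-SVP, gave the barrier at B3LYP-D3(BJ)/def2-SVP to within 1.7 kcal/mol: on a next step of the class computed alike allow for that much. For this step the sum is 9.8 kcal/mol and the barrier at B3LYP-D3(BJ)/def2-SVP 9.6 kcal/mol: 0.2 kcal/mol apart, within the allowance.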